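I look at the drawing first: `C[Si](C)(C)C[N:5]=[N+:4]=[N-:6].C[CH:8]=[CH2:1]>>C[Si](C)(C)C[N:5]1[N:4]=[N:6][C@@H:8](C)[CH2:1]1`. N5 carries a trimethylsilylmethyl group. N4 is the central nitrogen, with the formal plus charge. N6 is the bare terminal nitrogen, with the formal minus charge. On the other partner, C8 carries a methyl group and C1 is a bare methylene end.

As drawn, from left to right, this step is a 1,3-dipolar cycloaddition of an azide to an alkene.

Two bonds must form, N5-C1 and N6-C8. C1-C8 drops to a single bond, and N5-N4 drops to a single bond. The product has a ring of five atoms: N5, N4, N6, C8 and C1. I commit to that map.

Now, how hard should this be? The forecaster reasoned that neither substituent did much electronically. It concluded that the two partners would be poorly matched and sluggish. The forecaster argued that the azide would have to bend from linear while the alkene pyramidalized. It expected that distortion to be paid for in the barrier. The forecaster reasoned that two pi bonds would give way to two new sigma bonds. It expected the ring to lie clearly below the reactants. It also expected the lost stabilization of the azide and the closing of the ring to eat into that gain.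

I need an energy now. What follows is electronic energy at ωB97M-V/def2-TZVP on geometries from B3LYP-D3(BJ)/def2-SVP in the gas phase, with each barrier counted from the separated molecules, wherever nothing else is named. The calculation finds a 19.5 kcal/mol barrier at ωB97M-V/def2-TZVP//B3LYP-D3(BJ)/def2-SVP in the gas phase, in electronic energy, above the separated molecules. The blind forecast of 21.0 kcal/mol for the barrier in electronic energy above the separated molecules at ωB97M-V/def2-TZVP//B3LYP-D3(BJ)/def2-SVP in the gas phase proved 1.5 kcal/mol too high, which counts as a hit.

Where does my count start? The two partners also form a complex at the reactant end of the path. From that point I get a 22.6 kcal/mol barrier at ωB97M-V/def2-TZVP//B3LYP-D3(BJ)/def2-SVP in the gas phase, in electronic energy, above the complex of the two partners. Counted from the complex of the two partners the barrier in electronic energy at B3LYP-D3(BJ)/def2-SVP in the gas phase is 4.2 kcal/mol higher than counted from the separated molecules. The depth of the complex is no sharp number here: in a double-zeta basis close partners borrow each other's basis functions, and that lowers both the complex and the transition state by a few kcal/mol against the separated molecules.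

Next I keep the geometries fixed and change the method. The barrier in electronic energy above the separated molecules in the gas phase, always with the saddle point and the minima on both sides as optimised at B3LYP-D3(BJ)/def2-SVP, comes to 13.8 kcal/mol at B3LYP-D3(BJ)/def2-SVP, 17.4 kcal/mol at B3LYP-D3(BJ)/def2-TZVP, 21.7 kcal/mol at M06-2X/def2-TZVP, 16.4 kcal/mol at PBE0-D3(BJ)/def2-TZVP and 19.5 kcal/mol at ωB97M-V/def2-TZVP. I take each shift in turn. First, going from B3LYP-D3(BJ)/def2-SVP to B3LYP-D3(BJ)/def2-TZVP//B3LYP-D3(BJ)/def2-SVP, in electronic energy in the gas phase, raises the barrier, counted from the separated molecules, by 3.6 kcal/mol. Second, going from B3LYP-D3(BJ)/def2-SVP to PBE0-D3(BJ)/def2-TZVP//B3LYP-D3(BJ)/def2-SVP, in electronic energy in the gas phase, raises the barrier, counted from the separated molecules, by 2.6 kcal/mol. Third, going from B3LYP-D3(BJ)/def2-SVP to M06-2X/def2-TZVP//B3LYP-D3(BJ)/def2-SVP, in electronic energy in the gas phase, raises the barrier, counted from the separated molecules, by 7.9 kcal/mol.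

Last I put a continuum around the molecules. The barrier, counted from the separated molecules, rises by 1.4 kcal/mol on the way from the gas phase into a conductor-like polarizable continuum model of acetonitrile, at B3LYP-D3(BJ)/def2-SVP, in electronic energy. With the second model of that solvent, the barrier, counted from the separated molecules, moves by 0.0 kcal/mol on the way from the gas phase into the SMD (solvation model based on density) continuum model of acetonitrile, at B3LYP-D3(BJ)/def2-SVP, in electronic energy: the two values count as about the same. I change the solvent. Here, the barrier, counted from the separated molecules, moves by 0.8 kcal/mol on the way from the gas phase into a conductor-like polarizable continuum model of toluene, at B3LYP-D3(BJ)/def2-SVP, in electronic energy: the two values count as about the same. In the final continuum, the barrier, counted from the separated molecules, moves by 0.7 kcal/mol on the way from the gas phase into the SMD (solvation model based on density) continuum model of toluene, at B3LYP-D3(BJ)/def2-SVP, in electronic energy: the two values count as about the same.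

Now the ring itself. The path gives a reaction energy of -26.1 kcal/mol at B3LYP-D3(BJ)/def2-SVP in the gas phase, in electronic energy, between the minima at the two ends of the path. I note a reaction energy of -30.3 kcal/mol at ωB97M-V/def2-TZVP//B3LYP-D3(BJ)/def2-SVP in the gas phase, in electronic energy, between the minima at the two ends of the path. I add a reaction energy of -33.6 kcal/mol at ωB97M-V/def2-TZVP//B3LYP-D3(BJ)/def2-SVP in the gas phase, in electronic energy, between the separate, relaxed molecules of the two sides. The blind forecast of -27.0 kcal/mol for the reaction energy in electronic energy between the separate, relaxed molecules of the two sides at ωB97M-V/def2-TZVP//B3LYP-D3(BJ)/def2-SVP in the gas phase proved 6.6 kcal/mol too high.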